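What could the forecaster see, and what could it not? It had the two structures, the bonds that change, the level and the medium, and it had no number from the calculation. The reaction as drawn is `COc1ccc([C:4]#[C:8][CH2:2][O:7][S@:6](C)=O)cc1>>COc1ccc([C:4](=[C:8]=[CH2:2])[S@@:6](C)(=O)=[O:7])cc1`. As drawn, from left to right, this step is a [2,3] rearrangement of a propargyl sulfinate to an allenyl sulfone. Reading the left side atom by atom, C2 is a methylene carbon that carries O7, O7 is bonded to S6, and S6 bears a methyl group and a second oxygen. C2 is also bonded to C8, C8 is joined to C4 by the triple bond, and C4 carries the para-methoxyphenyl ring. On the right side S6 is bonded to C4 and has both oxygens, and C4, C8 and C2 make up the allene. So C4-S6 forms and C2-O7 breaks.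

The forecaster reasoned that no charges would have to be created or destroyed, so the reorganisation of the electrons should be smooth. It thought that the donor aryl group on C4 would stabilise the saddle point and the emerging allenyl sulfone, which should pull the barrier below that of an alkyl alkyne. It guessed a figure for that barrier in free energy. The forecaster reasoned that the short, strong C2-O7 would have to stretch a good deal for S6 to reach C4. It thought that C4-S6 would still be long at the saddle point, and it guessed a length for each of the two bonds. Both partial bonds were expected to be about equally developed in fractional terms, and the forecaster concluded that the transition state would be central.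

What has to be known now is what kind of point the path crosses. The optimised saddle point has a single imaginary frequency of 344i cm-1, and along the path the bonds change in one stage. At the transition state the reacting atoms form a ring of five atoms.

How far is the breaking bond stretched? The path opens with C2-O7 at 1.44 Å at the reactant end of the path and reaches C2-O7 at 1.97 Å at the transition state. The forecast of 2.05 Å for C2-O7 was 0.08 Å too long, which counts as a hit. And the forming bond? The path passes through C4-S6 at 2.39 Å, and it ends with C4-S6 at 1.83 Å at the product end of the path. The blind forecast of 2.45 Å for C4-S6 at the transition state was 0.06 Å too long, which counts as a hit.

The next question needs a yardstick: by bond order is meant the Wiberg bond order in the IAO basis, by charge the IAO charge, at B3LYP-D3(BJ)/def2-SVP. How far has each bond come? In bond order the calculation has a C4-S6 bond order of 0.27 at the transition state and a C2-O7 bond order of 0.41. Around the rest of the ring it has a C8-C2 bond order of 1.44, a C4-C8 bond order of 2.25 and an O7-S6 bond order of 1.00. As fractions of the whole change, C4-S6 stands at 36% of its change in bond order, and C2-O7 stands at 56% of its change in bond order. On average the two forming and breaking bonds stand at 46% of their change in bond order, and the calculation gives a synchronicity of 0.79 at the transition state. The blind forecast that the transition state would be central holds: the saddle point is central. At the transition state, C2-O7 is further along than C4-S6. In bond order, the two bonds are thus less evenly developed than the forecaster expected. The imaginary mode offers a second view of the same two bonds. C2-O7 makes up 85% of the stretching of the two forming and breaking bonds in the imaginary mode, and C4-S6 makes up 15% of the stretching of the two forming and breaking bonds in the imaginary mode.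

What do the charges on sulfur and its oxygen do? At S6 the calculation pairs 1.24 e on S6 at the reactant end of the path with 1.47 e on S6 at the transition state. At O7 it pairs -0.58 e on O7 at the reactant end of the path with -0.73 e on O7 at the transition state.

What remains is the energy, and that needs a convention. Barriers are counted from the minimum at the reactant end of the path; unless something else is named they are given in free energy (low modes after Grimme, 1 atm), in the gas phase, at ωB97M-V/def2-TZVP//B3LYP-D3(BJ)/def2-SVP. How do the two ends of the path compare? The step comes with a reaction energy of -12.4 kcal/mol in free energy (low modes after Grimme, 1 atm) between the minima at the two ends of the path at ωB97M-V/def2-TZVP//B3LYP-D3(BJ)/def2-SVP in the gas phase. Does a surrounding medium alter the climb? Going from the gas phase to a conductor-like polarizable continuum model of acetonitrile at B3LYP-D3(BJ)/def2-SVP, in electronic energy, lowers the barrier, counted from the reactant at its lowest located minimum, by 1.6 kcal/mol. Going from the gas phase to the SMD (solvation model based on density) continuum model of acetonitrile at B3LYP-D3(BJ)/def2-SVP, in electronic energy, moves the barrier, counted from the reactant at its lowest located minimum, by 0.7 kcal/mol, which counts as about the same. And how high is the barrier itself, level by level? With the saddle point and the minima on both sides kept as optimised at B3LYP-D3(BJ)/def2-SVP, the barrier in free energy (low modes after Grimme, 1 atm) above the minimum at the reactant end of the path in the gas phase comes to 31.9 kcal/mol at B3LYP-D3(BJ)/def2-SVP, 28.5 kcal/mol at B3LYP-D3(BJ)/6-31G(d), 37.1 kcal/mol at M06-2X/6-31G(d), 34.3 kcal/mol at ωB97X-D/6-311+G(d,p) and 31.6 kcal/mol at ωB97M-V/def2-TZVP. The blind forecast of 26.0 kcal/mol for the barrier in free energy (low modes after Grimme, 1 atm) above the minimum at the reactant end of the path at ωB97M-V/def2-TZVP//B3LYP-D3(BJ)/def2-SVP in the gas phase was 5.6 kcal/mol too low.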